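At the reactant end of the path no bond has started to change, and the molecule is `COC(=O)[C:2](/[CH:5]=[N:3]/c1cc(F)cc(F)c1)=[N+:7]=[N-:6]`. The product end of the path holds `COC(=O)[c:2]1[cH:5][n:3](-c2cc(F)cc(F)c2)[n:6][n:7]1`. As drawn, from left to right, this step is a ring closure of an alpha-diazoimine to a 1,2,3-triazole.

What does the open chain carry at its reacting atoms? C2 is the hub of the reactant. It bears three groups: the methyl ester group, the diazo unit through N7, and the imine carbon C5. N7 carries a formal positive charge, and N6, the outer atom of the diazo unit, carries a formal negative charge. C5 bears one hydrogen and is double-bonded to N3. N3 bears a phenyl ring with two fluorine atoms, each meta to the ring carbon attached to N3.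

Which two atoms have to meet? The drawn chain runs N6, N7, C2, C5, N3, five atoms in a row. N6 and N3 stand at its two ends, so joining them closes a ring.

Which bonds change? One new bond forms: N3-N6 closes the ring. No bond breaks as drawn. C5-C2, a single bond in the reactant, gains double-bond character. N3-C5, a double bond in the reactant, drops to a single bond, and so does C2-N7. N7-N6 links the two diazo nitrogens at both ends of the path, and the drawings give it no change that can be read off plainly.

What does the product look like around those atoms? It is drawn with a five-membered ring of two carbons and three nitrogens, and it carries no formal charges. The ester group stays on C2 and the hydrogen stays on C5. The fluorinated phenyl ring stays on N3, which now has N6 as a neighbour in the ring. N6 and N7 bear no substituent, and N7 remains bonded to C2.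

A bond's progress is the share made of its change in Wiberg bond order from end to end of the path; the energies, electronic, in the gas phase, at B3LYP-D3(BJ)/def2-SVP, count from the minimum at the reactant end of the path. 7.7 kcal/mol is the barrier, -12.4 kcal/mol the reaction energy. The saddle point has N3-N6 at 2.22 Å (bond order 0.33). There the forming bond has come 24% of its way; in its class, 54 steps computed alike, the median is 20% and eight of ten lie between 16% and 23%: this step lies at the upper edge of that span, within a point of its end. Of these steps the half with a reaction energy of -22.4 kcal/mol or under has its saddle points at a median of 19%, the other half at 21%: in this class the bonds have come less far at the saddle points of the more downhill steps; this step is of the less downhill half. Over 87 classes computed alike the classes' saddle points lie at a median of 27% in the most downhill third of the classes, by their median reaction energies (-107.9 kcal/mol to -31.5 kcal/mol), of 39% in the middle third and of 51% in the third at the uphill end (-9.5 kcal/mol to +39.7 kcal/mol); this step's class, at -22.4 kcal/mol, stands in the middle third; for related steps textbooks know this direction, the more downhill the earlier the saddle point, as the Hammond postulate. On a next step of this step's class allow for 4 points to either side of the class's median: eight of ten or more of its steps lie within that; less far the more downhill that next step is.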